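How high is the barrier for this step at copper, and how far does the carbon-bromine bond stretch on the way up? The drawing gives the partners and the change. `c1cc2c(nnn2CC2CC2)[c:4]([Br:3])c1.[Cu:2]<-1([N:1]2C(CCC2)=O)<-[n]2ccccc2-c2cccc[n]12>>[Cu:2]<-1(<-[n]2c(cccc2)-c2[n]1cccc2)([Br:3])([c:4]1c2c(ccc1)n(CC1CC1)nn2)[N:1]1CCCC1=O`. The origin of structures and energies is a neural network potential named OrbMol v2. The start shows a bromoarene and a copper complex. The arene is a benzotriazole: a benzene ring fused to a triazole ring, with a cyclopropylmethyl group on a triazole nitrogen. Br3 sits on C4 of the benzene ring, and C4 stands next to the ring fusion. The ligands of Cu2 at the start include bipyridine and a deprotonated pyrrolidinone. The pyrrolidinone is a lactam ring, attached to Cu2 through N1, the atom next to its carbonyl carbon. Bipyridine holds Cu2 through both of its ring nitrogens. An arrow in the drawing is a bond whose two electrons come from the ligand. The end structure keeps bipyridine and N1 on Cu2. As the drawing has it, Cu2-C4 and Cu2-Br3 form while C4-Br3 breaks. What happens here is the cleavage of an aryl-halogen bond at a neutral copper complex, an oxidative addition. The drawing leaves several matters open. Are the partners apart or held together at the start? The two molecules lie together as one complex at the start. Does the aryl halide already touch the metal there? The aryl halide is not yet bound to Cu2 at the start, and its approach is part of the climb. Which spin state do the electrons take? All three points were computed with paired spins, as a singlet. The shape comes next, and the breaking bond leads. Before the step C4-Br3 is 1.89 Å, at the transition state 2.28 Å, after the step 2.90 Å. The contact to the ring carbon follows. Cu2-C4 passes from 2.00 Å in the transition structure to 1.90 Å after the step. Cu2-Br3 goes from 2.34 Å in the transition structure to 2.31 Å after the step. Cu2-N1 is 1.96 Å in the transition structure and 1.89 Å after the step. Angles at the metal complete the picture. The angle C4-Cu2-Br3 is 63° at the saddle and 87° after the step. The angle N1-Cu2-C4 runs from 91° at the transition state to 84° after the step. The energies then answer the opening question. OrbMol v2 imitates ωB97M-V/def2-TZVPD; a small network trained at this level on like steps corrected the electronic energies. The saddle point is the summit between start and end. Barriers are counted from the first minimum, in gas-phase electronic energy. The climb to that summit meets an activation barrier of 33.8 kcal/mol. A single conformer and arrangement of the partners was followed, and a lower one may exist. The end lies 28.7 kcal/mol above the start. The end structure then faces a barrier that comes to 5.1 kcal/mol for the way back. The electronic energies hold no zero-point energy. Copper holds one nitrogen of the chelating ligand only loosely at the end of this step.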